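Student: What has to happen when an aldehyde and an imine react in this step, and how high is its barrier?

Tutor: Start with the groups as drawn in `C[CH:4]=O.C/[N:9]=[CH:1]/C>>C[NH:9][C@H:1](C)[C:4](C)=O`: the left molecule is an aldehyde, with a methyl group next to its carbonyl carbon, and the right molecule is an imine, with one methyl group on the carbon and another on the nitrogen of its double bond. The steps classed with this one are steps that start from two molecules, taken from a public data set and computed anew; they share one pattern of bonds with it: a carbon-carbon bond forms, a hydrogen-nitrogen bond forms, a carbon-hydrogen bond breaks and a carbon-nitrogen double bond becomes a single bond. For the class it counts which bonds change and which of them share an atom, nothing else in the molecules; no member has more than 10 non-hydrogen atoms. In the aldehyde, C4 bears the methyl group, the doubly bonded oxygen and the hydrogen H4. In the imine, C1 bears its methyl group and one hydrogen, and N9 bears its methyl group and is joined to C1 by the double bond. C4-H4 breaks and N9-H4 forms. C1-C4 forms in the same step, joining the carbonyl carbon of the aldehyde to the imine carbon, and C1-N9 drops to a single bond. The reacting atoms C1, C4, H4 and N9 make up a ring of four atoms at the saddle point. The product is an amino ketone: C4 is now a ketone carbon, C1 is a stereocentre bearing hydrogen, methyl, N9 and C4, and N9 is a secondary amine nitrogen. Both barriers count from the separated molecules, at B3LYP-D3(BJ)/def2-SVP, with geometries and harmonic frequencies of that level, as ideal gases at 298.15 K and 1 atm each; in this class two molecules meet at the saddle point. From electronic to Gibbs free energy a barrier adds three changes: zero-point energy, thermal enthalpy, and entropy times minus the temperature. The electronic barrier of this step, 67.1 kcal/mol, becomes 79.9 kcal/mol in free energy: the correction amounts to +12.8 kcal/mol. The entropy term alone comes to +13.7 kcal/mol: at the saddle point two molecules move as one unit, and free motion has turned into vibration. Counted over 75 of the class's steps, the correction has a median of +9.0 kcal/mol; the middle four fifths reach from +7.4 kcal/mol to +11.2 kcal/mol; the step told here lies over that range. For a further step of the class: its electronic barrier plus 9.0 kcal/mol, margin 2.2 kcal/mol: enough in at least four of five counted steps. Applied here the rule yields 76.1 kcal/mol, the calculation 79.9 kcal/mol; that leaves 3.8 kcal/mol, which is outside the margin.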